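Student: Where along the path does the amino group let go of the carbonyl carbon and take hold of the imine nitrogen, and how high is the climb?

Tutor: Begin with the drawing of the reactant, `C/[C:2](=[N:9]\N)[C:7](=[O:8])[NH2:5]`. C2 carries a methyl group, holds a double bond to N9 and a single bond to C7. N9 bears an amino group of its own. C7 is a carbonyl carbon, double-bonded to O8 and single-bonded to the amino nitrogen N5. Now the product, `C[C:2]([N:9](N)[NH2:5])=[C:7]=[O:8]`. There N5 sits on N9, and C7 keeps only C2 and O8 as neighbours. Read as bond changes: N5-N9 forms and C7-N5 breaks. In the drawing C7-C2 rises to a double bond and C2-N9 drops to a single bond. The reacting atoms C7, C2, N9 and N5 make a ring of four atoms at the transition state.

What would one expect from the structures alone? A forecaster who saw only the drawings reasoned that the bond to be given up is strengthened by the neighbouring carbonyl group, while the new link between two nitrogens should be weak. It reasoned that the product should lie well above the reactant in energy. The forecaster argued that a ring of four atoms would force the migrating nitrogen into poor overlap, so the barrier should be very high. The forecaster concluded that the transition state should be late, since the step was expected to run uphill. It thought that a tight shift of this kind would pass over a single saddle in one stage, and it expected the two bonds to change together.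

Now we follow the path itself, and two conventions come first. On energies: unless something else is named, an energy here is an electronic energy at B3LYP-D3(BJ)/def2-SVP in the gas phase, and a barrier is counted from the minimum at the reactant end of the path. On bonding: charges are IAO charges and bond orders are Wiberg bond orders in the IAO basis.

Look at the distance between the two nitrogens and at the link from C7 to its amino group at a point near the reactant end: at 24% of the stretch of the path in which the bonds change the electronic energy at B3LYP-D3(BJ)/def2-SVP in the gas phase is 66.2 kcal/mol above the minimum at the reactant end of the path, with N5-N9 at 2.14 Å (bond order 0.18), C7-N5 at 1.46 Å (0.99).

Where is the top of the path? The calculation gives this answer: the transition state lies at 55% of the stretch of the path in which the bonds change. Keep your eye on the same two bonds there: at 55% of the stretch of the path in which the bonds change the electronic energy at B3LYP-D3(BJ)/def2-SVP in the gas phase is 81.9 kcal/mol above the minimum at the reactant end of the path, with N5-N9 at 1.78 Å (bond order 0.65), C7-N5 at 1.60 Å (0.72).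

That brings us to your question about the height. For the climb the calculation gives a barrier of 81.9 kcal/mol in electronic energy above the minimum at the reactant end of the path at B3LYP-D3(BJ)/def2-SVP in the gas phase. Energies recomputed on the same geometries give a barrier of 83.4 kcal/mol in electronic energy above the minimum at the reactant end of the path at ωB97M-V/def2-TZVP//B3LYP-D3(BJ)/def2-SVP in the gas phase. As to the height, the blind forecast of 65.0 kcal/mol for the barrier in electronic energy above the minimum at the reactant end of the path at B3LYP-D3(BJ)/def2-SVP in the gas phase came out 16.9 kcal/mol too low.

On the place of the saddle point, the blind forecast that the transition state would be late does not hold: judged by how far the bond changes have come, the transition state is central.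

How are the two bond changes spread over the path? For the new bond, N5-N9 reaches half of its change at 47% of the stretch of the path in which the bonds change. For the old bond, C7-N5 reaches half of its change at 61% of that stretch. On the sequence, the blind forecast that the two bonds would change together along the path has the numbers leaning against it: they put the forming N5-N9 bond ahead, though not by enough on every measure for a firm call.

On the course of the whole path, the forecast that the path would run in one stage holds: along the path the bonds change in one stage.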